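I start with what is drawn. The diene `[CH2:1]=[CH:9][C:8](=[CH2:6])C1CC1` has a chain of four carbons, in the order C1, C9, C8, C6. C1 and C6 are its two methylene ends. C9 carries one hydrogen. C8 carries the cyclopropyl group, on an inner carbon and right next to the end C6. Now the partner, `O=C/[CH:3]=[CH:7]/Cl`. Its double bond joins C3 and C7. C3 carries the aldehyde group. C7 carries the chlorine. Each alkene carbon bears one group.

Which bonds have to change? Two bonds form, one at each end of the diene, and a ring of six atoms closes. C9-C8 rises to a double bond. C1-C9 and C8-C6 drop to single bonds, and C3-C7 drops to a single bond too.

Here the road forks. On the para paths, C1-C3 and C6-C7 form. On the meta paths, C1-C7 and C6-C3 form. The para paths end in `O=C[C@@H]1CC=C(C2CC2)C[C@H]1Cl`. The exo meta path ends in `O=C[C@@H]1CC(C2CC2)=CC[C@H]1Cl`, and the endo meta path ends in `O=C[C@H]1CC(C2CC2)=CC[C@@H]1Cl`. These two products are mirror images, and each meta path gives both. Each pairing comes in an endo and an exo form. That makes four paths: endo para, exo para, endo meta, exo meta.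

What should the structures alone suggest about their order? The forecaster reasoned that the cyclopropyl group would act as a mild donor into the diene. It reasoned that C6 would be the most nucleophilic end of the diene. The forecaster thought that C7 would be the most electrophilic site, with the aldehyde on C3 pulling electron density away. The forecaster judged that pairing C6 with C7 would be the matched choice. Both para paths should then lie below both meta paths. The forecaster expected that endo would come out modestly below exo in each pair, through overlap of the carbonyl with the developing diene orbitals. The para preference was expected to be the larger of the two effects. The forecaster expected that the rising order would run endo para, exo para, endo meta, exo meta.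

I fix the terms now: energies are given in electronic energy at ωB97M-V/def2-TZVP//B3LYP-D3(BJ)/def2-SVP in the gas phase, unless something else is named, and a barrier is counted from the separated molecules. The blind forecast that the barriers would rise in the order the endo para path, the exo para path, the endo meta path and the exo meta path holds as far as the calculation tells them apart: in rising order of the barrier in electronic energy above the separated molecules at ωB97M-V/def2-TZVP//B3LYP-D3(BJ)/def2-SVP in the gas phase: the endo para path, 15.9 kcal/mol, and the endo meta path, 16.4 kcal/mol, and the exo para path, 16.7 kcal/mol, about the same; the exo meta path, 17.9 kcal/mol.

I set the endo para path and the endo meta path side by side. The barrier in electronic energy above the separated molecules at ωB97M-V/def2-TZVP//B3LYP-D3(BJ)/def2-SVP in the gas phase of the endo meta path and that of the endo para path lie 0.5 kcal/mol apart, which counts as about the same. The endo para path and the endo meta path lie too close to name a winner. Now the endo para path against the two exo paths. The barrier in electronic energy above the separated molecules at ωB97M-V/def2-TZVP//B3LYP-D3(BJ)/def2-SVP in the gas phase of the exo para path and that of the endo para path lie 0.8 kcal/mol apart, which counts as about the same. The barrier in electronic energy above the separated molecules at ωB97M-V/def2-TZVP//B3LYP-D3(BJ)/def2-SVP in the gas phase of the exo meta path lies 2.0 kcal/mol above that of the endo para path.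

Next, the transition states themselves. In each one the reacting atoms form a ring of six. The bond orders are of Wiberg's kind, in the IAO basis, at B3LYP-D3(BJ)/def2-SVP. The transition state is early in all four paths.

I take the endo para path. C1-C3 has made 20% of its change in bond order at the transition state of the endo para path, and C6-C7 has made 46% of its change in bond order. At the transition state of the endo para path, C6-C7 is further along than C1-C3. The two forming bonds have made 33% of their change in bond order on average at the transition state of the endo para path.

Now the exo para path. C1-C3 has made 22% of its change in bond order at the transition state of the exo para path, and C6-C7 has made 47% of its change in bond order. C6-C7 is further along than C1-C3 at the transition state of the exo para path. The two forming bonds have made 34% of their change in bond order on average at the transition state of the exo para path.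

On to the endo meta path, with its other pair of bonds. C1-C7 has made 45% of its change in bond order at the transition state of the endo meta path, and C6-C3 has made 25% of its change in bond order. C1-C7 is further along than C6-C3 at the transition state of the endo meta path. The two forming bonds have made 35% of their change in bond order on average at the transition state of the endo meta path.

Then the exo meta path. C1-C7 has made 42% of its change in bond order at the transition state of the exo meta path, and C6-C3 has made 26% of its change in bond order. C1-C7 is further along than C6-C3 at the transition state of the exo meta path. The two forming bonds have made 34% of their change in bond order on average at the transition state of the exo meta path.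

Each path also has a synchronicity. The para paths show a synchronicity of 0.61 at the transition state of the endo para path and a synchronicity of 0.63 at the transition state of the exo para path. The meta paths show a synchronicity of 0.71 at the transition state of the endo meta path and a synchronicity of 0.76 at the transition state of the exo meta path.

What about the products? In rising order of the reaction energy in electronic energy between the separate, relaxed molecules of the two sides at ωB97M-V/def2-TZVP//B3LYP-D3(BJ)/def2-SVP in the gas phase: the endo meta path, -48.5 kcal/mol, and the endo para path, -48.5 kcal/mol, and the exo meta path, -48.5 kcal/mol, and the exo para path, -48.5 kcal/mol, about the same.

One more look, now at the level of the geometries, path by path. The endo para path has a barrier of 7.5 kcal/mol in electronic energy above the separated molecules at B3LYP-D3(BJ)/def2-SVP in the gas phase on the endo para path. The endo meta path has a barrier of 8.6 kcal/mol in electronic energy above the separated molecules at B3LYP-D3(BJ)/def2-SVP in the gas phase on the endo meta path. The exo para path has a barrier of 8.7 kcal/mol in electronic energy above the separated molecules at B3LYP-D3(BJ)/def2-SVP in the gas phase on the exo para path. The exo meta path has a barrier of 9.9 kcal/mol in electronic energy above the separated molecules at B3LYP-D3(BJ)/def2-SVP in the gas phase on the exo meta path.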